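Start with the groups, as you can read them off the drawing of `NN(O)/[CH:5]=[C:2](/[CH:3]=O)[NH2:4]>>NN(O)[CH:5]([CH:3]=O)[C-:2]=[NH2+:4]`. C2 and C5 share a double bond. On C2 sit an amino group, with N4 as its nitrogen, and a formyl group, with C3 as its carbon. On C5 sit one hydrogen and a nitrogen that has no label; that nitrogen carries an amino group and a hydroxyl group of its own. No charge is drawn anywhere in the reactant. A class means here the same pattern of bonds that form, break or change their order, between the same elements; its members are steps of two public data sets, computed anew.

Which bonds are at stake here? Look at C3. In the reactant it hangs on C2, in the product on C5. The formyl group changes its carbon: C2-C3 breaks and C5-C3 forms, in the same step. What of the bond between C2 and C5? C2-C5 drops to a single bond. And on the other side of C2? C2-N4 rises to a double bond. Which atoms make up the ring at the saddle point? C2, C3 and C5 form a ring of three there, and C2-N4 lies outside it. What stays as drawn? C3 keeps its hydrogen and its double bond to oxygen, and the nitrogen on C5 keeps its amino group and its hydroxyl group. What is new in the product? C5 now bears four single bonds, to its hydrogen, its nitrogen, C3 and C2. C2 bears no hydrogen and has a formal minus charge, and N4, with its two hydrogens, has a formal plus charge.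

The geometries come from B3LYP-D3(BJ)/def2-SVP; the barriers, electronic energies in the gas phase, count from the minimum at the reactant end of the path. At M06-2X/def2-TZVP this step's barrier is 53.4 kcal/mol, at ωB97M-V/def2-TZVP 52.9 kcal/mol: a move by -0.5 kcal/mol. Eight of ten of the 116 steps of its class computed alike show a move between -1.1 kcal/mol and +0.6 kcal/mol, with a median of -0.3 kcal/mol: this step lies inside that span. A small median move, -0.3 kcal/mol: what counts on a next step of this class computed alike is the allowance, 0.9 kcal/mol around the barrier at M06-2X/def2-TZVP with the median added: it held in eight of ten or more of these steps. For this step the sum is 53.1 kcal/mol and the barrier at ωB97M-V/def2-TZVP 52.9 kcal/mol: 0.2 kcal/mol apart, within the allowance; without the median added the miss is 0.5 kcal/mol; this step is itself among the 116 steps counted.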